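In `c1coc([C:5]#[CH:7])c1.C[BH:2]C>>C[B:2](C)/[CH:7]=[CH:5]/c1ccco1` the bonds to be made are C7-B2 and C5-H2, and the bond to be broken is B2-H2. The step drawn here, read from left to right, is a hydroboration of an alkyne by a free monomeric borane, boron and hydrogen adding to one side over four centres. One reactant, `[CH:7]#[C:5]c1ccco1`, is an ethynylfuran: a five-membered furan ring with one oxygen atom bears an ethynyl group. The ring carbon that holds this group is bonded directly to the ring oxygen. C5 is the inner alkyne carbon, bonded to that ring carbon, and C7 is the terminal alkyne carbon, which carries one hydrogen. The other reactant, `C[BH:2]C`, is dimethylborane, in which B2 bears two methyl groups and H2. The product, `C[B:2](C)/[CH:7]=[CH:5]/c1ccco1`, is an alkenylborane. H2 passes from B2 to C5. Between C7 and C5 the reactant has a triple bond and the product has a double bond. In the product, C7 bears B2 and its original hydrogen, while C5 bears the former H2 and the furan ring. Across that double bond, the boron and the furan ring are drawn trans, which places B2 and H2 cis. One set of geometries, optimised at B3LYP-D3(BJ)/def2-SVP, serves both levels; by reaction energy is meant the difference between the separate, relaxed molecules of the two sides; all energies are electronic energies in the gas phase. At B3LYP-D3(BJ)/def2-SVP this step's reaction energy is -58.6 kcal/mol; at ωB97M-V/def2-TZVP it is -54.4 kcal/mol: the reaction energy shifts by +4.2 kcal/mol. In this class, with 104 steps counted, the median shift is +3.6 kcal/mol, with eight of ten between +2.8 kcal/mol and +4.4 kcal/mol; this step, one of those counted, lies inside that span. As to a further step of the class, its reaction energy at B3LYP-D3(BJ)/def2-SVP plus 3.6 kcal/mol stands for the one at ωB97M-V/def2-TZVP, allowing 0.8 kcal/mol, that span's farthest reach from its median; the margin is on the shift between the two levels alone, not on how accurate either level is. Worked on this step, -58.6 kcal/mol plus 3.6 kcal/mol makes -55.0 kcal/mol; the calculation at ωB97M-V/def2-TZVP has -54.4 kcal/mol; 0.6 kcal/mol apart, inside the margin.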